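Let us put the step on the board: `C[C:11]1=[CH:5][CH2:10][CH2:12][CH:1]=[C:8]1F.N#C/[CH:13]=[CH:3]\C#N>>C[c:11]1[cH:5][cH:10][cH:12][cH:1][c:8]1F.N#C[CH2:13][CH2:3]C#N`. The bonds to be made are H10-C13 and H12-C3, and the bonds to be broken are H10-C10 and C12-H12. So H10 leaves C10 and ends on C13, while H12 leaves C12 and ends on C3.

Now we read the two molecules on the left. In `C[C:11]1=[CH:5][CH2:10][CH2:12][CH:1]=[C:8]1F` we have a six-membered ring of carbons, with a methyl group on C11 and a fluorine on C8. C10 and C12 are neighbours in that ring, and each carries two hydrogens. In `N#C/[CH:13]=[CH:3]\C#N`, C13 and C3 are joined by a double bond, and each of them bears a cyano group. On the right, C13-C3 drops to a single bond in `N#CCCC#N`. The ring of `C[c:11]1[cH:5][cH:10][cH:12][cH:1][c:8]1F` has lost H10 and H12, and C10-C12 gains double-bond character. As drawn, from left to right, this step is a transfer of two hydrogens from a dihydroarene to an alkene, drawn as one step.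

The saddle point and the minima on both sides were optimised at B3LYP-D3(BJ)/def2-SVP, and every other level here is a single point on those geometries. So we have questions to put to the calculation. How high is the barrier at each level? How far does that number differ from level to level? And what becomes of the reaction energy? Unless the sentence names something else, read every energy as electronic energy at B3LYP-D3(BJ)/def2-SVP in the gas phase and every barrier as measured from the separated molecules.

We take the shifts before the barriers, and we begin with the level that carries another basis set. Going from B3LYP-D3(BJ)/def2-SVP to B3LYP/6-31G(d)//B3LYP-D3(BJ)/def2-SVP, in electronic energy in the gas phase, raises the barrier, counted from the separated molecules, by 8.8 kcal/mol (this shift includes the effect of dropping the dispersion correction). The next level keeps the basis set of the geometry's own level and carries another functional. Going from B3LYP-D3(BJ)/def2-SVP to ωB97X-D/def2-SVP//B3LYP-D3(BJ)/def2-SVP, in electronic energy in the gas phase, raises the barrier, counted from the separated molecules, by 4.6 kcal/mol.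

Now we write the barriers themselves side by side on the board. Keeping the structures of the saddle point and of the minima on both sides as B3LYP-D3(BJ)/def2-SVP gave them, the barrier in electronic energy above the separated molecules in the gas phase is 20.3 kcal/mol at B3LYP-D3(BJ)/def2-SVP, 29.1 kcal/mol at B3LYP/6-31G(d) and 24.9 kcal/mol at ωB97X-D/def2-SVP.

The other column on the board holds the energy of the right side of the step against the left. The calculation arrives at a -38.6 kcal/mol reaction energy at B3LYP-D3(BJ)/def2-SVP in the gas phase, in electronic energy, between the separate, relaxed molecules of the two sides. Beneath that entry we write a -38.7 kcal/mol reaction energy at B3LYP/6-31G(d)//B3LYP-D3(BJ)/def2-SVP in the gas phase, in electronic energy, between the separate, relaxed molecules of the two sides. The column closes with a -40.2 kcal/mol reaction energy at ωB97X-D/def2-SVP//B3LYP-D3(BJ)/def2-SVP in the gas phase, in electronic energy, between the separate, relaxed molecules of the two sides.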